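`[N-:4]=[N+:5]=[O:6].COC(=O)C[C:7]#[C:8]C`

Two bonds have to be made, N4-C7 and O6-C8, to get across the step drawn as `[N-:4]=[N+:5]=[O:6].COC(=O)C[C:7]#[C:8]C>>COC(=O)C[c:7]1[n:4][n:5][o:6][c:8]1C`. The step drawn here, read from left to right, is a 1,3-dipolar cycloaddition of nitrous oxide to an alkyne. On the left stand two molecules. Nitrous oxide, `[N-:4]=[N+:5]=[O:6]`, is a chain of three atoms, N4, N5 and O6, drawn with a double bond on each side of N5, a formal plus charge on N5 and a formal minus charge on N4. The alkyne `C[C:8]#[C:7]CC(=O)OC` is an open chain with its triple bond between C7 and C8. C7 carries a methylene group, and that methylene is tied to the carbonyl carbon of a methyl ester. C8 carries a methyl group. Both reacting carbons are drawn with no hydrogen on them. On the right stands one molecule, `COC(=O)C[c:7]1[n:4][n:5][o:6][c:8]1C`, a neutral five-membered ring that runs from C7 to N4, N5, O6 and C8, and back to C7. The triple bond C8-C7 is gone, and C8-C7 is a ring bond in the product. O6-N5 and N5-N4 are ring bonds too, in place of the two double bonds of the chain.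
The energies are electronic, in the gas phase; each reaction energy is taken between the separate, relaxed molecules of the two sides; one set of geometries, optimised at B3LYP-D3(BJ)/def2-SVP, serves both levels. This step's reaction energy reads -47.1 kcal/mol at B3LYP-D3(BJ)/def2-SVP and -41.2 kcal/mol at B3LYP-D3(BJ)/def2-TZVP; that is a shift of +5.9 kcal/mol. Over 119 counted steps of this class, the shift has its median at +5.8 kcal/mol; +5.3 kcal/mol to +6.3 kcal/mol holds eight of ten; this step is among those counted and lies inside that span. Given a further step of the class, the estimate of the reaction energy at B3LYP-D3(BJ)/def2-TZVP is the value at B3LYP-D3(BJ)/def2-SVP plus 5.8 kcal/mol, with a margin of 0.5 kcal/mol, as far as that span reaches from the median; the margin is on the shift between the two levels alone, not on how accurate either level is. Worked on this step, -47.1 kcal/mol plus 5.8 kcal/mol makes -41.3 kcal/mol, against -41.2 kcal/mol at B3LYP-D3(BJ)/def2-TZVP; the two values lie 0.1 kcal/mol apart, inside the margin; the rule aside, 5.9 kcal/mol separates the value at B3LYP-D3(BJ)/def2-SVP from the value at B3LYP-D3(BJ)/def2-TZVP.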